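The question is how high the barrier of the step `COC(=O)[N:9]=[N+:3]=[N-:4].C[C:1]#[C:7]c1ncco1>>COC(=O)[n:9]1[n:3][n:4][c:7](-c2ncco2)[c:1]1C` stands, how long the forming bonds N9-C1 and N4-C7 are at the transition state, and where on the path that saddle point lies.

The forecaster thought that the ester group on N9 would pull electron density out of the azide, so that the alkyne would supply the electrons. As drawn, from left to right, this step is a 1,3-dipolar cycloaddition of an azide to an alkyne. Partner A is `COC(=O)[N:9]=[N+:3]=[N-:4]`, which bears N3, N4 and N9, and partner B is `C[C:1]#[C:7]c1ncco1`, which bears C1 and C7.

The structures fix the rest of the setting. Two bonds form, N9-C1 and N4-C7. N9 bears the ester group, N3 is the middle nitrogen of the chain and N4 is its terminal nitrogen. C1 bears a methyl group, and C7 bears the oxazole ring, joined through the ring carbon that lies between its oxygen and its nitrogen. In the product N9, N3, N4, C7 and C1 make up a ring of five atoms. The ester group stays on N9, and the methyl group and the oxazole ring stay on C1 and C7. The carbon-carbon triple bond of partner B is gone from the product, where C1-C7 is a bond of the new ring.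

The forecaster judged that the oxazole ring on C7 would also withdraw electrons and that the methyl group on C1 would donate them mildly. It reasoned, mistakenly, that the alkyne should then hold more electron density near C1, when such groups in fact make C7 the more electron-rich carbon. It expected the accepting end of the azide to be N4. From that mistaken view of the alkyne, the forecaster concluded that the electronic match of the drawn pairing would be imperfect. It reasoned that an alkyne with no terminal hydrogen would add to the cost. It expected a further cost from the freedom of motion lost on leaving the encounter complex. The forecaster reasoned that these costs would fix the height of the barrier.

For the geometry, the forecaster reasoned that N4 would be the more reactive end. It thought that N9 with its ester group would be the poorer end. The forecaster concluded that N4-C7 would be somewhat shorter than N9-C1 at the transition state. The forecaster pictured the triple bond as still largely intact at that point. It concluded that the saddle point would be central.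

The height comes first. Unless something else is named, an energy here is a free energy (harmonic, 1 atm) at PBE0-D3(BJ)/def2-TZVP on geometries from B3LYP-D3(BJ)/def2-SVP in the gas phase and a barrier is counted from the complex of the two partners. The calculation gives a barrier that comes to 25.6 kcal/mol above the complex of the two partners, in free energy (harmonic, 1 atm) at PBE0-D3(BJ)/def2-TZVP//B3LYP-D3(BJ)/def2-SVP in the gas phase. The blind forecast of 31.0 kcal/mol for the barrier in free energy (harmonic, 1 atm) above the complex of the two partners at PBE0-D3(BJ)/def2-TZVP//B3LYP-D3(BJ)/def2-SVP in the gas phase proved 5.4 kcal/mol too high. Next comes a reaction energy of -56.8 kcal/mol between the minima at the two ends of the path, in free energy (harmonic, 1 atm) at PBE0-D3(BJ)/def2-TZVP//B3LYP-D3(BJ)/def2-SVP in the gas phase.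

Now the geometry of the saddle point. The optimised structure has N9-C1 at 2.24 Å at the transition state. The forecast of 2.31 Å for N9-C1 proved 0.07 Å too long, which counts as a hit. The other new bond comes in with N4-C7 at 2.20 Å. The forecast of 2.20 Å for N4-C7 proved exactly right, which counts as a hit. The ring of the product carries N9-C1 at 1.38 Å at the product end of the path and N4-C7 at 1.38 Å.

The last question is the place of the saddle point on the path. Charges are IAO charges and bond orders are Wiberg bond orders in the IAO basis, at B3LYP-D3(BJ)/def2-SVP. The forming bonds show a bond order of 0.24 for N9-C1 at the transition state and a bond order of 0.28 for N4-C7. The bonds already present in the partners carry a bond order of 1.37 for N9-N3, a bond order of 2.20 for N3-N4 and a bond order of 2.38 for C1-C7. Set against the whole path, N9-C1 has made 20% of its change in bond order, and N4-C7 has made 23% of its change in bond order. The two forming bonds have made 21% of their change in bond order on average. The blind forecast that the transition state would be central does not hold: the saddle point is early.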